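`C[Si](C)(C)O[C:1]([CH2:5][O:4][CH:3]=[CH2:2])=[CH2:8]`

The ring of atoms in which the bonds change holds six atoms, C2, C3, O4, C5, C1 and C8, and at the transition state it has the shape of a chair. Five of its six links are already drawn in the reactant, `C[Si](C)(C)O[C:1]([CH2:5][O:4][CH:3]=[CH2:2])=[CH2:8]`, and the sixth is the one that the reaction makes. O4 is an ether oxygen with two different carbon arms. On one side stands a vinyl group, with C3 bonded to O4 and C2 as its methylene end. On the other side stands the methylene carbon C5, which joins O4 to C1. C1 has three partners: C5, the doubly bonded methylene carbon C8, and an oxygen that carries a trimethylsilyl group. This trimethylsilyloxy group is the one substituent on the ring; C2, C3, C5 and C8 carry hydrogen and nothing else outside it.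

In the reaction a new bond C2-C8 forms and O4-C5 breaks. In the same step C3-O4 rises to a double bond, C5-C1 rises to a double bond, C2-C3 drops to a single bond and C1-C8 drops to a single bond.

The product, `C[Si](C)(C)O[C:1](=[CH2:5])[CH2:8][CH2:2][CH:3]=[O:4]`, is an isomer of the reactant, and the six atoms now make up an open chain that runs C5, C1, C8, C2, C3, O4. At one end of this chain lies an aldehyde, with O4 as its oxygen and C3 as its carbonyl carbon, which keeps its hydrogen. C8 and C2 are two neighbouring methylene groups that link the aldehyde to C1. At the other end, C5 is now a methylene end, doubly bonded to C1. The trimethylsilyloxy group stays on C1, which makes the product a silyl enol ether as well as an aldehyde.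

A card of this reaction's class is counted over 55 reactions that we have computed ourselves, each with a path that joins its two ends; each is, as drawn, a Claisen-type [3,3]-sigmatropic rearrangement of an allyl vinyl or allyl aryl ether, sulfide or amine; all of them are computed here along the path that passes through a chair-shaped saddle point, and start from a 5-substituted allyl vinyl ether. Energies are electronic energies at ωB97M-V/def2-TZVP//B3LYP-D3(BJ)/def2-SVP in the gas phase; a barrier counts from the minimum at the reactant end of the path. Eight of ten barriers of the card lie between 26.8 kcal/mol and 32.8 kcal/mol; the median is 30.3 kcal/mol. How far such an estimate carries, the members show: left out in turn and given the median of the others, they are missed by 1.9 kcal/mol on the mean; for 62% of them the estimate lies within two kcal/mol. For this reaction the estimate, the median of the other members, is 30.3 kcal/mol. The calculation gives a barrier of 33.9 kcal/mol. This barrier lies over the upper end of the span in which eight of ten of the card's barriers lie. At 3.6 kcal/mol too low, the estimate's miss is larger than the card's mean error of 1.9 kcal/mol. At the saddle point, for C2-C8 the card's middle eight tenths run from 2.24 Å to 2.38 Å, the card's estimate is 2.32 Å, the calculated length 2.38 Å; for O4-C5 the card's middle eight tenths run from 1.82 Å to 1.93 Å, the card's estimate is 1.90 Å, the calculated length 1.94 Å. Judged by how far the bond changes have come, the transition state is central.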